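The bonds to be made and broken are named by the labels in `CC(=O)/[CH:3]=[N+:7](\C)[CH2-:9].CO[CH:5]=[CH2:8]>>CO[C@@H:5]1[C@H:3](C(C)=O)[N:7](C)[CH2:9][CH2:8]1`. As drawn, from left to right, this step is a 1,3-dipolar cycloaddition of an azomethine ylide to an alkene. Two new carbon-carbon bonds have to be made, C3-C5 and C9-C8, and no atom leaves either molecule. The ylide `CC(=O)/[CH:3]=[N+:7](\C)[CH2-:9]` is a chain of C3, N7 and C9. N7 carries a formal positive charge and a methyl group, and C9 is a methylene end with a formal negative charge. C3 holds one hydrogen and an acetyl group and is joined to N7 by a double bond. The alkene `CO[CH:5]=[CH2:8]` is methyl vinyl ether: its double bond joins C5, which bears a methoxy group, to C8, a methylene end. In the step, C5-C8 drops to a single bond. The product `CO[C@@H:5]1[C@H:3](C(C)=O)[N:7](C)[CH2:9][CH2:8]1` is a pyrrolidine, a five-membered ring of one nitrogen and four carbons, with a single bond between C3 and N7 and no formal charges; C3 bears the acetyl group, C5 the methoxy group and the neutral N7 its methyl group. Gas phase, electronic energies, barriers from the separated molecules; the geometries come from B3LYP-D3(BJ)/def2-SVP. The barrier of this step: 8.1 kcal/mol at M06-2X/def2-TZVP; 7.3 kcal/mol at ωB97M-V/def2-TZVP; the move, -0.8 kcal/mol. The class's own record, 61 steps computed alike: a median move of -0.3 kcal/mol, eight of ten from -0.7 kcal/mol to 0.0 kcal/mol: this step lies under the lower end of that span. A small median move, -0.3 kcal/mol: the allowance is what to mind; for a next step of this class computed alike, add the class's median to its barrier at M06-2X/def2-TZVP and allow 0.4 kcal/mol either way for the barrier at ωB97M-V/def2-TZVP: it held in eight of ten or more of these steps. Two distances for this step: 0.8 kcal/mol between its barriers at M06-2X/def2-TZVP and at ωB97M-V/def2-TZVP as they stand, 0.5 kcal/mol once the median is added (7.8 kcal/mol): the latter is outside the allowance. This step is one of the 61 steps counted.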